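`C[C:5](C)([CH3:4])[CH2:1][N:2]=[C:6]=N`

A: The bonds to be made and broken: C6-H4 forms, while C4-H4 breaks and C5-C1 breaks. The starting molecule is `C[C:5](C)([CH3:4])[CH2:1][N:2]=[C:6]=N`. H4 sits on the methyl carbon C4, C4 is bonded to the quaternary C5, C5 to the methylene C1, C1 to N2, and N2 to the cumulated carbon C6.

B: And what leaves?

A: Two fragments, `C[C:5](C)=[CH2:4]` and `[H]/N=[CH:6]/[N:2]=[CH2:1]`. As drawn, C5-C4 rises to a double bond and C1-N2 rises to a double bond, whereas N2-C6 drops to a single bond.

B: Count the atoms that take part.

A: H4, C4, C5, C1, N2, C6. At the saddle point the reacting atoms form a ring of six.

B: A hydrogen moves and a carbon-carbon bond is cut in the same step. How high is the barrier? And how much does the number depend on the level chosen?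

A: A convention comes ahead of any energy: unless something else is named, an energy here is an electronic energy at B3LYP-D3(BJ)/def2-SVP in the gas phase, and a barrier is counted from the minimum at the reactant end of the path. The saddle point and the minima on both sides were optimised there; every other level is a single point on those structures.

B: Start with the geometry's own level, then.

A: The calculation finds a barrier in electronic energy above the minimum at the reactant end of the path at B3LYP-D3(BJ)/def2-SVP in the gas phase that comes to 62.0 kcal/mol. The fragmentation itself comes with a 32.6 kcal/mol reaction energy in electronic energy between the minima at the two ends of the path at B3LYP-D3(BJ)/def2-SVP in the gas phase.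

B: Now the same functional and basis set, with the dispersion term left out.

A: That single point yields a barrier in electronic energy above the minimum at the reactant end of the path at B3LYP/def2-SVP//B3LYP-D3(BJ)/def2-SVP in the gas phase that comes to 63.7 kcal/mol. For the two ends of the path it has a 31.6 kcal/mol reaction energy in electronic energy between the minima at the two ends of the path at B3LYP/def2-SVP//B3LYP-D3(BJ)/def2-SVP in the gas phase.

B: Which way is that shift?

A: Going from B3LYP-D3(BJ)/def2-SVP to B3LYP/def2-SVP//B3LYP-D3(BJ)/def2-SVP, in electronic energy in the gas phase, raises the barrier, counted from the minimum at the reactant end of the path, by 1.7 kcal/mol.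

B: Next, the two levels with the other basis set. What do they say?

A: One of them returns a barrier in electronic energy above the minimum at the reactant end of the path at M06-2X/def2-TZVP//B3LYP-D3(BJ)/def2-SVP in the gas phase that comes to 69.4 kcal/mol, beside a 32.7 kcal/mol reaction energy in electronic energy between the minima at the two ends of the path at M06-2X/def2-TZVP//B3LYP-D3(BJ)/def2-SVP in the gas phase. As for the shift, going from B3LYP-D3(BJ)/def2-SVP to M06-2X/def2-TZVP//B3LYP-D3(BJ)/def2-SVP, in electronic energy in the gas phase, raises the barrier, counted from the minimum at the reactant end of the path, by 7.4 kcal/mol.

B: And the remaining one?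

A: Its single point has a barrier in electronic energy above the minimum at the reactant end of the path at ωB97M-V/def2-TZVP//B3LYP-D3(BJ)/def2-SVP in the gas phase that comes to 69.6 kcal/mol, with a 31.6 kcal/mol reaction energy in electronic energy between the minima at the two ends of the path at ωB97M-V/def2-TZVP//B3LYP-D3(BJ)/def2-SVP in the gas phase.

B: Against the geometry's own level?

A: Going from B3LYP-D3(BJ)/def2-SVP to ωB97M-V/def2-TZVP//B3LYP-D3(BJ)/def2-SVP, in electronic energy in the gas phase, raises the barrier, counted from the minimum at the reactant end of the path, by 7.7 kcal/mol.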